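`CC(C)/[CH:5]=[S+:7]/[O-:8].FC(F)(F)[C:3]#[CH:2]`

What does it do to the barrier when the isopropyl group on C5 of `CC(C)/[CH:5]=[S+:7]/[O-:8]` is exchanged for the dioxolanyl group of `[O-]/[S+]=C/C1OCCO1`, with `[CH:2]#[C:3]C(F)(F)F` as the partner both times?

Start with what the drawings show. The alkyne has a hydrogen on its end carbon, C2, and the trifluoromethyl group on C3. Two bonds form: C5-C2 and O8-C3. A five-membered ring closes through C5, S7, O8, C3 and C2, C5-S7 drops to a single bond, and C2-C3 drops from a triple to a double bond. The varied group sits directly on C5, an atom that gains a bond. In both members the atom attached to C5 is a carbon with one hydrogen. In the isopropyl member that carbon also carries two methyl groups, and in the other member it carries two oxygens of a second ring. O8 stands two bonds away from C5, through S7.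

That leaves three questions for a chemist planning this swap. What happens to the barrier? Which distances at the transition state respond? Where does each reaction end?

What follows is electronic energy at ωB97M-V/def2-TZVP on geometries from B3LYP-D3(BJ)/def2-SVP in the gas phase wherever nothing else is named, with each barrier counted from the separated molecules. In the calculation, going from the isopropyl member to the 1,3-dioxolan-2-yl member lowers the barrier in electronic energy above the separated molecules at ωB97M-V/def2-TZVP//B3LYP-D3(BJ)/def2-SVP in the gas phase by 1.1 kcal/mol, from 19.2 kcal/mol to 18.1 kcal/mol.

Now the two transition states, one bond at a time. By bond order is meant the Wiberg bond order in the IAO basis, at B3LYP-D3(BJ)/def2-SVP. The transition state is early in both members.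

The bond to look at next is C5-C2, the new bond on the carbon that carries the varied group. C5-C2 at the transition state of the 1,3-dioxolan-2-yl member, 2.19 Å, is shorter than that bond at the transition state of the isopropyl member, 2.23 Å.

What about the new bond at the other end of the reacting atoms, O8-C3? The optimised structures have 2.23 Å for C5-C2 and 2.15 Å for O8-C3 at the transition state of the isopropyl member, and 2.19 Å for C5-C2 and 2.16 Å for O8-C3 at the transition state of the 1,3-dioxolan-2-yl member. Setting the two structures side by side, the two members are about the same in the O8-C3 distance, the mean share of their change in bond order that the two forming bonds have made and the synchronicity, all at the transition state.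

Next comes the end of the step, where each product holds the ring with the trifluoromethyl group on C3 and the varied group on C5. The reaction energy in electronic energy between the separate, relaxed molecules of the two sides at ωB97M-V/def2-TZVP//B3LYP-D3(BJ)/def2-SVP in the gas phase for the isopropyl member, -57.6 kcal/mol, is higher than that for the 1,3-dioxolan-2-yl member, -60.7 kcal/mol.

One last look goes back to the barriers, taken from the energies of the geometry calculations: the barrier in electronic energy above the separated molecules at B3LYP-D3(BJ)/def2-SVP in the gas phase for the 1,3-dioxolan-2-yl member, 7.7 kcal/mol, is lower than that for the isopropyl member, 9.2 kcal/mol.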